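The bonds to be made and broken are read off the drawn step, `C1CC1[S-:4].C[S:3][S:8]c1ccc(Cl)cc1>>C[S:3][S:4]C1CC1.Clc1ccc([S-:8])cc1`: S4-S3 forms and S3-S8 breaks. As drawn, from left to right, this step is a thiol-disulfide exchange, in which a thiolate attacks one sulfur of a disulfide and the other sulfur leaves as a thiolate. This calculation treats one thiolate anion and one disulfide in a continuum model of the solvent, with no explicit solvent molecule and with no thiol or added base. Of the two molecules, partner A is `[S-:4]C1CC1`, which bears S4, and partner B is `C[S:3][S:8]c1ccc(Cl)cc1`, which bears S3 and S8.

Before any number, what do the structures themselves say? S4 carries the formal negative charge and is bonded to a cyclopropyl ring. S3 carries a methyl group, S8 a chlorophenyl ring, and the new bond goes to S3. S8 departs with the chlorophenyl ring and ends as the anion. The drawing gives the atoms and nothing about the path between them.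

A sceptic asks for geometry next: how stretched is the old bond, and how distant is the new one, at the saddle point? The optimised structure has 2.69 Å for S4-S3 and 2.33 Å for S3-S8 at the transition state. A length needs a reference point. The ends of the path offer S3-S8 measuring 2.11 Å at the reactant end of the path and S4-S3 measuring 2.09 Å at the product end of the path.

A second yardstick is needed. By bond order is meant the Wiberg bond order in the IAO basis, by charge the IAO charge, at B3LYP-D3(BJ)/ma-def2-SVP (with p functions on hydrogen). How far has each bond changed between its two ends? S4-S3 stands at 31% of its change in bond order at the transition state, and S3-S8 stands at 33% of its change in bond order. As plain values, the structure carries an S4-S3 bond order of 0.35 and an S3-S8 bond order of 0.65. The two forming and breaking bonds have made 32% of their change in bond order on average. Where, then, does the saddle point lie between reactant and product? The transition state is early.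

Bonds aside, does the charge really travel from one sulfur to the other? Which atom gives some up, and which takes it on? For the attacking sulfur the calculation sets a charge of -0.81 e on S4 at the reactant end of the path beside a charge of -0.55 e on S4 at the transition state. On the departing sulfur stand a charge of 0.02 e on S8 at the reactant end of the path and a charge of -0.19 e on S8 at the transition state.

Now the energies, where the same care applies: what exactly is being counted? Unless the sentence names something else, read every energy as electronic energy at ωB97M-V/def2-TZVP on geometries from B3LYP-D3(BJ)/ma-def2-SVP (with p functions on hydrogen) in a conductor-like polarizable continuum model of water and every barrier as measured from the complex of the two partners; the geometries were optimised in that medium too.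

What does it cost to bend each partner into its transition-state shape? The electronic distortion energy of partner B at B3LYP-D3(BJ)/ma-def2-SVP (with p functions on hydrogen) in a conductor-like polarizable continuum model of water, 8.5 kcal/mol, is larger than that of partner A, 0.1 kcal/mol. What do the bent partners get back from each other? Set against that cost stands an electronic interaction energy of -11.6 kcal/mol between the two distorted partners at the transition state at B3LYP-D3(BJ)/ma-def2-SVP (with p functions on hydrogen) in a conductor-like polarizable continuum model of water.

How high is the climb from the complex to the saddle point? The step carries a barrier that comes to 7.4 kcal/mol in electronic energy above the complex of the two partners at ωB97M-V/def2-TZVP//B3LYP-D3(BJ)/ma-def2-SVP (with p functions on hydrogen) in a conductor-like polarizable continuum model of water. And where does the path finish, once S3-S8 is gone? The step closes with a -10.9 kcal/mol reaction energy in electronic energy between the minima at the two ends of the path at ωB97M-V/def2-TZVP//B3LYP-D3(BJ)/ma-def2-SVP (with p functions on hydrogen) in a conductor-like polarizable continuum model of water.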